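`CC(C)[C@H:7](C)/[CH:9]=[CH:1]\[CH:6]=[CH2:2]`

Let us start with the bonds. H7-C7 breaks and H7-C2 forms: the hydrogen H7 leaves the carbon that carries the methyl and isopropyl groups and ends on the terminal methylene carbon at the other end of the chain. Written with its labels, the whole step is `CC(C)[C@H:7](C)/[CH:9]=[CH:1]\[CH:6]=[CH2:2]>>CC(C)/[C:7](C)=[CH:9]/[CH:1]=[CH:6]\[CH3:2]`.

Between C7 and C2 we have the chain C9, C1, C6, and the drawn structures tell us what it does. C9-C1 drops to a single bond and C6-C2 drops to a single bond. C7-C9 rises to a double bond and C1-C6 rises to a double bond. The reactant `[CH2:2]=[CH:6]/[CH:1]=[CH:9]\[C@@H:7](C)C(C)C` is a conjugated diene with a hydrogen-bearing carbon next to it, and the product `[CH3:2]/[CH:6]=[CH:1]\[CH:9]=[C:7](/C)C(C)C` is again a conjugated diene, moved along the chain by one carbon, with C2 now a methyl group.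

We located the saddle point and the minima on both sides at B3LYP-D3(BJ)/def2-SVP, and every other level we look at is a single point on those structures. Two questions go on the board. How high is the barrier for handing H7 across? And by how much does that number differ when we ask another level about the same saddle point?

Before any energy, our convention: barriers are counted from the reactant at its lowest located minimum; unless something else is named they are given in electronic energy, in the gas phase, at B3LYP-D3(BJ)/def2-SVP.

We begin the column on the board with a barrier of 36.2 kcal/mol in electronic energy above the reactant at its lowest located minimum at B3LYP-D3(BJ)/def2-SVP in the gas phase. For the same hydrogen transfer we get a barrier of 38.9 kcal/mol in electronic energy above the reactant at its lowest located minimum at B3LYP/6-31G(d)//B3LYP-D3(BJ)/def2-SVP in the gas phase. Next on the board we write a barrier of 37.7 kcal/mol in electronic energy above the reactant at its lowest located minimum at B3LYP-D3(BJ)/def2-TZVP//B3LYP-D3(BJ)/def2-SVP in the gas phase. Then we find a barrier of 35.1 kcal/mol in electronic energy above the reactant at its lowest located minimum at PBE0-D3(BJ)/def2-TZVP//B3LYP-D3(BJ)/def2-SVP in the gas phase. The column ends with a barrier of 39.9 kcal/mol in electronic energy above the reactant at its lowest located minimum at ωB97M-V/def2-TZVP//B3LYP-D3(BJ)/def2-SVP in the gas phase.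

What about the two sides of the step? Here the calculation gives a reaction energy in electronic energy between the separate, relaxed molecules of the two sides at B3LYP-D3(BJ)/def2-SVP in the gas phase that comes to -4.2 kcal/mol. Going through the same sequence, we have a reaction energy in electronic energy between the separate, relaxed molecules of the two sides at B3LYP/6-31G(d)//B3LYP-D3(BJ)/def2-SVP in the gas phase that comes to -5.9 kcal/mol. After it comes a reaction energy in electronic energy between the separate, relaxed molecules of the two sides at B3LYP-D3(BJ)/def2-TZVP//B3LYP-D3(BJ)/def2-SVP in the gas phase that comes to -4.0 kcal/mol. We then note a reaction energy in electronic energy between the separate, relaxed molecules of the two sides at PBE0-D3(BJ)/def2-TZVP//B3LYP-D3(BJ)/def2-SVP in the gas phase that comes to -4.5 kcal/mol. The list closes with a reaction energy in electronic energy between the separate, relaxed molecules of the two sides at ωB97M-V/def2-TZVP//B3LYP-D3(BJ)/def2-SVP in the gas phase that comes to -3.0 kcal/mol.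

Now the shifts of the barrier, in the same sequence. Set against B3LYP-D3(BJ)/def2-SVP, B3LYP/6-31G(d)//B3LYP-D3(BJ)/def2-SVP raises the barrier, counted from the reactant at its lowest located minimum, by 2.6 kcal/mol, both in electronic energy in the gas phase. Set against B3LYP-D3(BJ)/def2-SVP, B3LYP-D3(BJ)/def2-TZVP//B3LYP-D3(BJ)/def2-SVP raises the barrier, counted from the reactant at its lowest located minimum, by 1.5 kcal/mol, both in electronic energy in the gas phase. Set against B3LYP-D3(BJ)/def2-SVP, PBE0-D3(BJ)/def2-TZVP//B3LYP-D3(BJ)/def2-SVP lowers the barrier, counted from the reactant at its lowest located minimum, by 1.1 kcal/mol, both in electronic energy in the gas phase. Set against B3LYP-D3(BJ)/def2-SVP, ωB97M-V/def2-TZVP//B3LYP-D3(BJ)/def2-SVP raises the barrier, counted from the reactant at its lowest located minimum, by 3.7 kcal/mol, both in electronic energy in the gas phase.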